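`FC(F)(F)[C:9]1=[C:8](C(F)(F)F)[C@@:3]2(c3ccc(Br)cc3)O[C@@H:6]1[CH:1]=[CH:7]2>>FC(F)(F)[C:9]#[C:8]C(F)(F)F.Brc1ccc(-[c:3]2o[cH:6][cH:1][cH:7]2)cc1`

`FC(F)(F)[C:9]1=[C:8](C(F)(F)F)[C@@H:3]2O[C@H:6]1[CH:1]=[CH:7]2>>FC(F)(F)[C:9]#[C:8]C(F)(F)F.o1[cH:3][cH:7][cH:1][cH:6]1`

The two reactions shown share their class: either one, taken from left to right as drawn, is a retro-Diels-Alder loss of an alkyne from a 7-oxanorbornadiene to a furan.

The 4-bromophenyl member and the hydrogen member start from the same core: one molecule built on a six-membered carbon ring, C3, C8, C9, C6, C1 and C7, with an oxygen bridge between C3 and C6. C9 and C8 are joined by a double bond and carry one trifluoromethyl group each, and C1 and C7 are joined by a second double bond. The right-hand side of each member holds two molecules: the alkyne made of C9 and C8, and a furan whose five-membered ring is C3, C7, C1, C6 and the bridge oxygen. The bonds C3-C8 and C6-C9 break. No bond forms between atoms that stand apart on the left-hand side. C9-C8 rises to a triple bond. In the furan ring, C3-C7 and C1-C6 each rise to a double bond, and C7-C1 drops to a single bond. The one changed group stands on C3: a 4-bromophenyl ring in the 4-bromophenyl member, a hydrogen in the hydrogen member. On the left-hand side, that group sits directly on an atom with a breaking bond, C3-C8. On the right-hand side, it sits on the furan carbon next to the ring oxygen.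

Both reaction energies are defined alike: the difference between the separate, relaxed molecules of the two sides, with the left-hand side subtracted; lower means more negative or less positive, and a lower member is named only where the two differ by more than 1.0 kcal/mol; only the kind of energy changes; level and medium stay B3LYP-D3(BJ)/def2-SVP and the gas phase; the same structures, optimised at B3LYP-D3(BJ)/def2-SVP, are used for both kinds of energy, and the harmonic frequencies come from that level; in the free energies the temperature is 298.15 K and each molecule is an ideal gas at 1 atm; both reactions split one molecule into two; the entropy gained with the new free motion enters only the free energy, with a minus sign.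

Taken in electronic energy, the reaction energy is 19.9 kcal/mol in the 4-bromophenyl member's case and 23.4 kcal/mol in the hydrogen member's, so that the 4-bromophenyl member lies 3.5 kcal/mol lower.

The 4-bromophenyl member has a reaction energy of 2.9 kcal/mol in free energy, the hydrogen member one of 7.7 kcal/mol: a difference of 4.8 kcal/mol, and the 4-bromophenyl member lies lower.

The hydrogen member's reaction energy less the 4-bromophenyl member's equals the energy of an exchange on paper, in which the hydrogen member's reaction runs forwards and the 4-bromophenyl member's backwards.

The step from electronic energy to free energy changes the reaction energy of the 4-bromophenyl member by -17.0 kcal/mol and that of the hydrogen member by -15.7 kcal/mol; the difference was +3.5 kcal/mol and becomes +4.8 kcal/mol: a change of 1.3 kcal/mol.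

From 157 reactions of this class 202 pairs were formed and counted: by size, reaction energies shift by 15.3 kcal/mol in the median and differences change by 0.3 kcal/mol; eight in ten differences change by no more than 1.3 kcal/mol; a lower member is named in electronic energy in 108 pairs; in free energy that member stays lower in 94, gives way in none, and the call is too close in 14; that count includes this pair.

For a pair of the class that was not counted, the difference in free energy can be put equal to the one in electronic energy, a rule that is off by 1.3 kcal/mol or less eight times out of ten; of the 108 ranked pairs the ranking survives in 94; one reaction energy alone shifts by 15.3 kcal/mol in the median, at least double the 0.3 kcal/mol of a difference; the counts compare one setting with the other and give no verdict on the harmonic treatment.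

This pair's own difference changes by 1.3 kcal/mol between the two settings, within the rule's 1.3 kcal/mol; in electronic energy as in free energy, the lower reaction energy belongs to the 4-bromophenyl member.

How often such an estimate holds was counted on some computed cases of the class; for further cases it may hold less often.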